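`C[C:7]1=[C:8](Cl)[CH2:2][S:6](=O)(=O)[CH2:4]1>>C[C:7]([C:8](Cl)=[CH2:2])=[CH2:4].O=[S:6]=O`

`C[C:7]1=[C:8](F)[CH2:2][S:6](=O)(=O)[CH2:4]1>>C[C:7]([C:8](F)=[CH2:2])=[CH2:4].O=[S:6]=O`

The two reactions drawn here belong to one class: read from left to right, each is a cheletropic loss of sulfur dioxide from a 3-sulfolene to a diene.

The chloro member and the fluoro member both start from a five-membered ring of one sulfur and four carbons. S6 carries two oxygens and stands between the methylene carbons C2 and C4, a double bond joins C7 and C8, and C7 carries a methyl group. In each reaction, C2-S6 and C4-S6 break, and no new bond between atoms is drawn. In the same step, C2-C8 rises to a double bond, C7-C4 rises to a double bond, and C8-C7 drops to a single bond. The one group that is changed sits on C8: chlorine in the chloro member, fluorine in the fluoro member. C8 has no bond to sulfur; it is bonded directly to C2, one of the two carbons that part from S6. The products are sulfur dioxide and a diene with the methyl group on C7 and the halogen on C8.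

All barriers here come from one level, B3LYP-D3(BJ)/def2-SVP, in the gas phase; gaps of 1.0 kcal/mol or less are left uncalled; one set of geometries, from B3LYP-D3(BJ)/def2-SVP, serves both kinds of energy, and the harmonic frequencies come from there too; the zero of both barriers is the reactant at its lowest located minimum; zero-point-corrected means that the zero-point energy of the harmonic vibrations is added to the electronic energy.

In electronic energy the calculation gives 21.4 kcal/mol for the chloro member and 20.0 kcal/mol for the fluoro member; the fluoro member's is the lower by 1.4 kcal/mol.

In the zero-point-corrected energy the barrier is 19.3 kcal/mol for the chloro member and 17.7 kcal/mol for the fluoro member; the fluoro member's is the lower by 1.6 kcal/mol.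

The change from electronic energy to the zero-point-corrected energy moves the chloro member's barrier by -2.1 kcal/mol and the fluoro member's by -2.3 kcal/mol; the fluoro member's barrier less the chloro member's makes a gap of -1.4 kcal/mol before the change and of -1.6 kcal/mol after, a move of 0.2 kcal/mol.

Over 397 counted pairs, made of 293 reactions of this class, a barrier's move has a median size of 1.9 kcal/mol, a gap's move one of 0.2 kcal/mol, and eight of ten gaps move by no more than 0.3 kcal/mol; counted over the 225 pairs whose gap is called in electronic energy: the same order in the zero-point-corrected energy in 211, the other order in none, too close to call in 14; this pair is among those counted.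

With a further pair of the class in view, take the gap in electronic energy as the estimate of the gap in the zero-point-corrected energy, usually to within 0.3 kcal/mol; the barriers themselves move at least twice as far: 1.9 kcal/mol in the median against 0.2 kcal/mol; the 0.3 kcal/mol comes from the spread of the gaps' moves and says nothing of the error of the harmonic treatment.

With 0.2 kcal/mol, the move of this pair's gap lies within the allowance of 0.3 kcal/mol; the pair's order holds: the fluoro member has the lower barrier in electronic energy and in the zero-point-corrected energy.

How often such an estimate holds was counted on some computed cases of the class; for further cases it may hold less often.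

Outside that comparison, on the same geometries, the more reliable ωB97M-V/def2-TZVP gives electronic barriers of 35.5 kcal/mol for the chloro member and 33.9 kcal/mol for the fluoro member.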